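Start with me at the reactant end of the path, with this anion on the board: `O=[N+:2]([O-])[C:4](c1ccoc1)(c1ccoc1)[C:7](=[O:1])[O-:8]`. Look at its centre. C4 is a carbon atom bonded to four neighbours: N2 of the nitro group, C7 of the carboxylate group, and one carbon from each of two furan rings. Each of those rings has five atoms, one of them an oxygen. Now look at the formal charges. As drawn, N2 carries a plus, one nitro oxygen carries a minus and O8 carries a minus, and that leaves you with one negative charge overall.

Now write the whole step out: `O=[N+:2]([O-])[C:4](c1ccoc1)(c1ccoc1)[C:7](=[O:1])[O-:8]>>[O:1]=[C:7]=[O:8].[O-][N+:2]([O-])=[C:4](c1ccoc1)c1ccoc1`. As drawn, from left to right, this step is a loss of carbon dioxide from a nitroacetate anion. Compare the two sides for yourself. One bond breaks as drawn, and that bond is C7-C4. On the right, C7 stands with O1 and O8 as carbon dioxide, `[O:1]=[C:7]=[O:8]`. The other fragment, `[O-][N+:2]([O-])=[C:4](c1ccoc1)c1ccoc1`, keeps both furan rings on C4 and holds the negative charge overall. O8-C7 rises to a double bond. C4-N2 rises to a double bond too, and the double bond from N2 to a nitro oxygen drops to a single bond. You can also see that no new bond joins atoms that were apart on the left.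

The drawing takes you this far, and from here on the calculation comes in. What follows is electronic energy at B3LYP-D3(BJ)/ma-def2-SVP (with p functions on hydrogen) in a conductor-like polarizable continuum model of water, with each barrier counted from the minimum at the reactant end of the path, wherever nothing else is named; the geometries were optimised in that medium too. The bond orders are of Wiberg's kind, in the IAO basis.

Put your finger on C7-C4, the bond that breaks: the point at 6% of the stretch of the path in which the bonds change has an electronic energy at B3LYP-D3(BJ)/ma-def2-SVP (with p functions on hydrogen) in a conductor-like polarizable continuum model of water of 1.6 kcal/mol above the minimum at the reactant end of the path, with 1.66 Å for C7-C4 (bond order 0.77). At what place on the stretch has C7-C4 made half of its change? C7-C4 has made half of its change by 48% of the stretch of the path in which the bonds change. And where does the transition state lie? The transition state is reached at 58% of that stretch. How high is the barrier you have to pay for it? The calculation puts the climb at an 8.4 kcal/mol barrier at B3LYP-D3(BJ)/ma-def2-SVP (with p functions on hydrogen) in a conductor-like polarizable continuum model of water, in electronic energy, above the minimum at the reactant end of the path. Beside that figure stands a 13.3 kcal/mol barrier at ωB97M-V/def2-TZVP//B3LYP-D3(BJ)/ma-def2-SVP (with p functions on hydrogen) in a conductor-like polarizable continuum model of water, in electronic energy, above the minimum at the reactant end of the path. Is this transition state early or late? Early or late is judged here by the bond order: the breaking bond has come 62% of its way at the transition state (early under 40%, late over 60%), which makes it late; the place on the way, in per cent of the stretch, is a second measure. The path has a single stage.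

Stay now with C7 and C4: the point at 96% of the stretch of the path in which the bonds change has an electronic energy at B3LYP-D3(BJ)/ma-def2-SVP (with p functions on hydrogen) in a conductor-like polarizable continuum model of water of 4.3 kcal/mol above the minimum at the reactant end of the path, with 2.57 Å for C7-C4 (bond order 0.05). From the point at 96% of that stretch the energy has 6.5 kcal/mol yet to fall to the minimum at the product end of the path. The calculation gives a reaction energy of -2.2 kcal/mol at B3LYP-D3(BJ)/ma-def2-SVP (with p functions on hydrogen) in a conductor-like polarizable continuum model of water, in electronic energy, between the minima at the two ends of the path.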